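In `Fc1ccccc1-c1cc[n:8][c:1]([N:6]=[N+:2]=[N-:9])c1>>Fc1ccccc1-c1cc[n:8]2[n:9][n:2][n:6][c:1]2c1`, the azide group sits on C1, next to the ring nitrogen N8, and its chain runs from N6 through N2 to N9 at the free end. The fluorophenyl group stands on another carbon of the same ring, meta to C1. The new N8-N9 bond forms between the ring nitrogen and the chain end. The product has a five-membered ring fused to the six-membered ring.

As drawn, from left to right, this step is an azide-tetrazole ring closure.

The forecaster reasoned that the azide had to turn to bring N9 within reach of the lone pair on N8. It reasoned that the closure would cost some azide delocalization before the new ring repaid it. The forecaster concluded that the new bond and the delocalized bicyclic system should outweigh what the azide gives up. The product should therefore lie below the azide.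

Barriers are counted from the reactant at its lowest located minimum; unless something else is named they are given in electronic energy, in the gas phase, at ωB97M-V/def2-TZVP//B3LYP-D3(BJ)/def2-SVP. The calculation arrives at a 19.9 kcal/mol barrier in electronic energy above the reactant at its lowest located minimum at ωB97M-V/def2-TZVP//B3LYP-D3(BJ)/def2-SVP in the gas phase. The blind forecast of 22.0 kcal/mol for the barrier in electronic energy above the reactant at its lowest located minimum at ωB97M-V/def2-TZVP//B3LYP-D3(BJ)/def2-SVP in the gas phase came out 2.1 kcal/mol too high.

Zero-point energy comes in first, with a 19.4 kcal/mol barrier in electronic energy with zero-point energy above the reactant at its lowest located minimum at ωB97M-V/def2-TZVP//B3LYP-D3(BJ)/def2-SVP in the gas phase. The next kind of energy yields an 18.8 kcal/mol barrier in enthalpy above the reactant at its lowest located minimum at ωB97M-V/def2-TZVP//B3LYP-D3(BJ)/def2-SVP in the gas phase. The harmonic treatment then brings a 20.3 kcal/mol barrier in free energy (harmonic, 1 atm) above the reactant at its lowest located minimum at ωB97M-V/def2-TZVP//B3LYP-D3(BJ)/def2-SVP in the gas phase. The treatment of low modes after Grimme gives each vibration an entropy between that of a harmonic oscillator and that of a free rotor, the softer the vibration the closer to the rotor, while zero-point energy and enthalpy stay harmonic. That treatment yields a 20.1 kcal/mol barrier in free energy (low modes after Grimme, 1 atm) above the reactant at its lowest located minimum at ωB97M-V/def2-TZVP//B3LYP-D3(BJ)/def2-SVP in the gas phase. The other standard state comes with a 20.3 kcal/mol barrier in free energy (harmonic, 1 M) above the reactant at its lowest located minimum at ωB97M-V/def2-TZVP//B3LYP-D3(BJ)/def2-SVP in the gas phase, and with a 20.1 kcal/mol barrier in free energy (low modes after Grimme, 1 M) above the reactant at its lowest located minimum at ωB97M-V/def2-TZVP//B3LYP-D3(BJ)/def2-SVP in the gas phase.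

The functional and basis set come next. Keeping the structures of the saddle point and of the minima on both sides as B3LYP-D3(BJ)/def2-SVP gave them, the barrier in electronic energy above the reactant at its lowest located minimum in the gas phase is 20.5 kcal/mol at B3LYP-D3(BJ)/def2-SVP, 17.7 kcal/mol at B3LYP-D3(BJ)/6-31G(d), 21.1 kcal/mol at M06-2X/6-31G(d), 21.8 kcal/mol at ωB97X-D/def2-SVP and 19.9 kcal/mol at ωB97M-V/def2-TZVP. Taking these one at a time, set against B3LYP-D3(BJ)/def2-SVP, B3LYP-D3(BJ)/6-31G(d)//B3LYP-D3(BJ)/def2-SVP lowers the barrier, counted from the reactant at its lowest located minimum, by 2.8 kcal/mol, both in electronic energy in the gas phase. Next, set against B3LYP-D3(BJ)/def2-SVP, M06-2X/6-31G(d)//B3LYP-D3(BJ)/def2-SVP moves the barrier, counted from the reactant at its lowest located minimum, by 0.6 kcal/mol, which counts as about the same, both in electronic energy in the gas phase. Then, set against B3LYP-D3(BJ)/def2-SVP, ωB97X-D/def2-SVP//B3LYP-D3(BJ)/def2-SVP raises the barrier, counted from the reactant at its lowest located minimum, by 1.3 kcal/mol, both in electronic energy in the gas phase.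

Continuum media enter last. Going from the gas phase to a conductor-like polarizable continuum model of toluene at B3LYP-D3(BJ)/def2-SVP, in electronic energy, moves the barrier, counted from the reactant at its lowest located minimum, by 0.7 kcal/mol, which counts as about the same, while going from the gas phase to the SMD (solvation model based on density) continuum model of toluene at B3LYP-D3(BJ)/def2-SVP, in electronic energy, lowers the barrier, counted from the reactant at its lowest located minimum, by 1.3 kcal/mol. Of the remaining two models, going from the gas phase to a conductor-like polarizable continuum model of acetonitrile at B3LYP-D3(BJ)/def2-SVP, in electronic energy, lowers the barrier, counted from the reactant at its lowest located minimum, by 1.3 kcal/mol, while going from the gas phase to the SMD (solvation model based on density) continuum model of acetonitrile at B3LYP-D3(BJ)/def2-SVP, in electronic energy, lowers the barrier, counted from the reactant at its lowest located minimum, by 2.1 kcal/mol.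

The path closes with a reaction energy of 1.1 kcal/mol in electronic energy between the minima at the two ends of the path at B3LYP-D3(BJ)/def2-SVP in the gas phase. The step has a reaction energy of -4.5 kcal/mol in electronic energy between the minima at the two ends of the path at ωB97M-V/def2-TZVP//B3LYP-D3(BJ)/def2-SVP in the gas phase. The two sides show a reaction energy of -4.6 kcal/mol in electronic energy between the separate, relaxed molecules of the two sides at ωB97M-V/def2-TZVP//B3LYP-D3(BJ)/def2-SVP in the gas phase. The blind forecast of -6.0 kcal/mol for the reaction energy in electronic energy between the separate, relaxed molecules of the two sides at ωB97M-V/def2-TZVP//B3LYP-D3(BJ)/def2-SVP in the gas phase came out 1.4 kcal/mol too low, which counts as a hit.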